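In `CS[C:3](=[S:4])[O:6][C@@H:2](C=O)[CH3:5]>>CS[C:3]([SH:4])=[O:6].O=C[CH:2]=[CH2:5]`, C2 bears a formyl group, a hydrogen, O6 and the methyl carbon C5; C5 holds three hydrogens, H5 among them; and C3 bears a methylthio group along with O6 and the thione sulfur S4. The step drawn here, read from left to right, is a Chugaev elimination. The reactant is a xanthate ester whose alkyl part carries an aldehyde. Two molecules stand on the product side. One is a dithiocarbonate, in which S4 is a thiol sulfur holding the former H5 and O6 is a carbonyl oxygen on C3. The other is propenal, an aldehyde with its carbon-carbon double bond between C2 and C5. H5-S4 is the new bond, while H5-C5 and C2-O6 are gone. C5-C2 rises to a double bond, O6-C3 rises to a double bond, and C3-S4 drops to a single bond. The geometries come from B3LYP-D3(BJ)/def2-SVP and stay the same at both levels; by reaction energy is meant the difference between the separate, relaxed molecules of the two sides; all energies are electronic energies in the gas phase. The reaction energy of this step is 12.2 kcal/mol at M06-2X/def2-TZVP, 10.9 kcal/mol at ωB97M-V/def2-TZVP: the reaction energy shifts by -1.3 kcal/mol. Within the class, over 148 counted steps, the median shift is -0.8 kcal/mol, with eight of ten between -1.5 kcal/mol and -0.3 kcal/mol; this step, one of those counted, lies inside that span. For a further step of this class, take 0.8 kcal/mol off the value at M06-2X/def2-TZVP, and the result estimates its reaction energy at ωB97M-V/def2-TZVP, give or take 0.7 kcal/mol (how far the span above reaches from its median); the margin tells how well the one level can stand in for the other in this class, not how accurate either is. For this step the rule yields 12.2 kcal/mol less 0.8 kcal/mol, that is 11.4 kcal/mol, where ωB97M-V/def2-TZVP gives 10.9 kcal/mol, a gap of 0.5 kcal/mol, inside the margin.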